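The question is which bonds change in `CCOC(=O)/[CH:5]=[CH:3]/[CH2:8][Se@:4](C)=[O:9]>>CCOC(=O)[C@H:5]([CH:3]=[CH2:8])[O:9][Se:4]C`, and how high the barrier of this step is. C5-O9 forms, and C8-Se4 breaks. As drawn, from left to right, this step is a [2,3]-sigmatropic rearrangement of an allylic sulfoxide or selenoxide (the Mislow-Evans type).

The reactant `CCOC(=O)/[CH:5]=[CH:3]/[CH2:8][Se@:4](C)=[O:9]` holds a chain of three reacting carbons, C5, C3 and C8, with a trans double bond between C5 and C3. C5 bears one hydrogen and the ethyl ester group, C3 bears one hydrogen, and C8 is a methylene carbon. C8 is bonded to Se4, which also bears a methyl group and, as drawn, a double bond to the terminal oxygen O9. Se4 is the one stereocentre of the reactant as drawn. O9 and C5 are linked in the reactant through Se4, C8 and C3 alone.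

Five bonds change in this step. C5-O9 is the new bond, and C8-Se4 is lost, which takes selenium off the carbon chain. C3-C8 rises to a double bond, C5-C3 drops to a single bond, and Se4-O9 drops to a single bond. The ethyl ester group and the methyl group on Se4 keep all their own bonds. In the transition state the ester carbonyl group is s-cis to the reacting C5-C3 double bond, and at this saddle point the reacting atoms C5, C3, C8, Se4 and O9 form a ring of five atoms.

The product `[CH2:8]=[CH:3][C@H:5]([O:9][Se:4]C)C(=O)OCC` has a terminal double bond, and its stereocentre as drawn is C5, which now bears O9 and the new vinyl end beside its hydrogen and ester group; O9 links C5 to Se4.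

The geometries come from B3LYP-D3(BJ)/def2-SVP; the barriers, electronic energies in the gas phase, count from the reactant at its lowest located minimum. This step's barrier is 10.1 kcal/mol at B3LYP/def2-SVP and 8.9 kcal/mol at B3LYP-D3(BJ)/def2-SVP: it moves by -1.2 kcal/mol. That move has a median of -0.8 kcal/mol in its class (63 steps computed alike) and runs from -1.4 kcal/mol to 0.0 kcal/mol in eight of ten: this step lies inside that span. In eight of ten or more of these steps the class's median, added to the barrier at B3LYP/def2-SVP, gave the barrier at B3LYP-D3(BJ)/def2-SVP to within 0.8 kcal/mol: on a next step of the class computed alike allow for that much. On this step itself 10.1 kcal/mol with the median added gives 9.3 kcal/mol, 0.4 kcal/mol from the 8.9 kcal/mol at B3LYP-D3(BJ)/def2-SVP: within that allowance; taken as it is, the barrier at B3LYP/def2-SVP misses that at B3LYP-D3(BJ)/def2-SVP by 1.2 kcal/mol; this step is one of the 63 steps counted. This step's barrier is better taken from ωB97M-V/def2-TZVP, which on the same geometries gives 17.7 kcal/mol.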